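`COC(=O)[N:7]=[N+:3]=[N-:8].CCOC(=O)C[C:6]#[CH:2]`

This case opens with the drawn structures alone, and the neighbours of the reacting atoms can be listed one at a time. In the azide chain, N7 carries a methoxycarbonyl group and is joined by a double bond to N3, which bears a formal positive charge. N3 is joined in turn by a double bond to N8, which bears a formal negative charge and has no other substituent. In the alkyne, a triple bond joins C6 to C2. C2 carries only a hydrogen atom. C6 carries a methylene group, and that methylene group stands next to the carbonyl carbon of an ethyl ester group.

Written out with its labels, the reaction is `COC(=O)[N:7]=[N+:3]=[N-:8].CCOC(=O)C[C:6]#[CH:2]>>CCOC(=O)C[c:6]1[n:7](C(=O)OC)[n:3][n:8][cH:2]1`. As drawn, from left to right, this step is a 1,3-dipolar cycloaddition of an azide to an alkyne.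

Two bonds form, N7-C6 and N8-C2. N7 thus meets the alkyne carbon that bears the methylene group, and N8 meets the carbon that bears the hydrogen atom. N3 takes part in neither new bond and stays between N7 and N8. In the drawn product the methoxycarbonyl group remains on N7 and the methylene group remains on C6. The product as drawn contains a five-membered ring.

What the drawing leaves open is the energy along the path and the place of the transition state on it. The setting, unless another is named: electronic energy, B3LYP-D3(BJ)/def2-SVP, the gas phase, with a barrier measured from the complex of the two partners. The bond orders are of Wiberg's kind, in the IAO basis and the charges are IAO charges.

The atoms to watch are N7 and C6, then N8 and C2. 2% into the stretch of the path in which the bonds change, the electronic energy at B3LYP-D3(BJ)/def2-SVP in the gas phase stands at 13.8 kcal/mol above the complex of the two partners; N7-C6 is 2.49 Å long (bond order 0.06), N8-C2 is 2.49 Å long (0.08).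

Where does the transition state lie? The transition state is reached at 31% of the stretch of the path in which the bonds change. How far have the bond changes come there? Judged by how far the bond changes have come at the transition state, 23% on average (under 40% early, over 60% late), the transition state is early; the per cent of the stretch says where it lies on the way, which is another measure. How high is the barrier? The calculation finds a barrier of 20.8 kcal/mol in electronic energy above the complex of the two partners at B3LYP-D3(BJ)/def2-SVP in the gas phase. Beside it stands a barrier of 24.8 kcal/mol in electronic energy above the complex of the two partners at ωB97M-V/def2-TZVP//B3LYP-D3(BJ)/def2-SVP in the gas phase. Along the path the bonds change in one stage.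

Return now to the same two pairs of atoms, N7 with C6 and N8 with C2. 48% into the stretch of the path in which the bonds change, the electronic energy at B3LYP-D3(BJ)/def2-SVP in the gas phase stands at 15.6 kcal/mol above the complex of the two partners; N7-C6 is 2.07 Å long (bond order 0.45), N8-C2 is 1.88 Å long (0.62).

The path goes on beyond the point at 48% of that stretch: the energy there is still 75.8 kcal/mol above the minimum at the product end of the path. The step as a whole comes out with a -60.2 kcal/mol reaction energy in electronic energy between the minima at the two ends of the path at B3LYP-D3(BJ)/def2-SVP in the gas phase.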